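Bonds to make and break in `FC(F)[C:7]#[N+:1][S-:3].c1coc([C:9]2=[CH:5]CCC2)n1>>FC(F)[C:7]1=[N:1][S:3][C@H:5]2CCC[C@@:9]12c1ncco1`: C7-C9 and S3-C5 form, and those two are the whole list of new bonds. As drawn, no bond breaks outright. What gives way is multiple-bond order: C9-C5 drops to a single bond, and C7-N1 is drawn triple on the left and double on the right.

Now the partners, atom by atom. The left one is a nitrile sulfide, a chain of three atoms, C7, N1 and S3, with the difluoromethyl group on C7. Its formal charges are drawn on the last two atoms of the chain: plus on N1, minus on S3. The other partner is a cyclopentene with an oxazole ring on one alkene carbon. That carbon is C9, joined to the oxazole at the ring carbon between oxygen and nitrogen. C5 is its neighbour across the double bond and carries one hydrogen.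

Which end goes where? The drawn product answers that: the carbon end, C7, bonds to C9, and the sulfur end, S3, bonds to C5. The outer atoms of the chain reach the two alkene carbons, so a new five-membered ring closes, running C7, N1, S3, C5, C9. N1 gains no new partner; it stays between C7 and S3, and the product is drawn with no formal charges. The new ring shares C9-C5 with the carbocycle, so the product is a fused bicycle. C9 ends up bonded to C7, C5, the oxazole carbon and a ring methylene, four carbons in all. C5 holds S3, C9, a methylene and its hydrogen. Both are stereocentres in the drawn product. The oxazole ring and the difluoromethyl group carry no labels on their own atoms and change no bond as drawn.

Energies are electronic, at B3LYP-D3(BJ)/def2-SVP; the barrier is counted from the complex of the two partners; each number in a solvent rests on single points at the gas-phase geometries and is set against the gas phase; 0.5 kcal/mol or less counts as about the same. The calculation finds a barrier of 11.5 kcal/mol in the gas phase. In acetonitrile the conductor-like model lowers the barrier by 0.1 kcal/mol and SMD raises it by 0.6 kcal/mol: the first counts as about the same as in the gas phase. In toluene the conductor-like model lowers the barrier by 0.1 kcal/mol and SMD raises it by 0.9 kcal/mol: the first counts as about the same as in the gas phase. Acetonitrile and toluene leave the barrier about where the other does, 0.0 kcal/mol apart, both in the conductor-like model. The charges are IAO charges. The labelled atoms are C7, N1 and S3 of the nitrile sulfide and C5 and C9 of the alkene: at them C7-C9 and S3-C5 form, C9-C5 drops to a single bond, and C7-N1 goes from triple to double as drawn. The labelled atoms bear 0.12 e more charge, whatever its sign, at the transition state than at the reactant end of the path. Of every 100 steps computed alike whose labelled atoms bear over 0.10 e more charge, signs aside, at the transition state, acetonitrile in the conductor-like model lowers the barrier in 64, leaves it about the same in 20 and raises it in 16: this step is one of the 20 with about the same barrier; in SMD acetonitrile raises this step's barrier.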